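`C[C:8](=[O:2])[CH:1]=[C:10]=[O:6].Brc1ccc([C:3]#[CH:9])cc1>>C[c:8]1[o:2][cH:9][c:3](-c2ccc(Br)cc2)[c:10](=[O:6])[cH:1]1`

`C[C:8](=[O:2])[CH:1]=[C:10]=[O:6].FC(F)(F)[C:3]#[CH:9]>>C[c:8]1[o:2][cH:9][c:3](C(F)(F)F)[c:10](=[O:6])[cH:1]1`

Each of the two reactions drawn here, read from left to right, is a [4+2] cycloaddition of an alpha-oxoketene with an alkyne to a 4H-pyran-4-one.

The 4-bromophenyl member and the trifluoromethyl member share one molecule, the alpha-oxoketene, and one set of drawn bond changes. In that molecule a methyl group stands on the carbonyl carbon C8, which is doubly bonded to O2. C8 is also bonded to C1, a carbon with one hydrogen, and C1 is joined by a double bond to the ketene carbon C10, which is doubly bonded to O6. The other molecule in each reaction is a terminal alkyne, with C3 and C9 joined by a triple bond and C9 carrying the hydrogen. Two bonds form in both reactions: O2-C9 joins the carbonyl oxygen to the unsubstituted alkyne carbon, and C10-C3 joins the ketene carbon to the substituted alkyne carbon. C1-C10 drops to a single bond, O2-C8 drops to a single bond, and C8-C1 rises to a double bond. C9-C3 is a triple bond in the alkyne and a double bond in the product. The one group that is changed stands on C3, an atom that gains a bond: a 4-bromophenyl group in one member, a trifluoromethyl group in the other. Each product is a six-membered ring of O2, C8, C1, C10, C3 and C9, with the methyl group on C8, O6 on C10 as the ring's carbonyl oxygen, and the changed group on C3, beside that carbonyl carbon.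

All barriers here are electronic energies in the gas phase; gaps of 1.0 kcal/mol or less are left uncalled; one set of geometries, from B3LYP-D3(BJ)/def2-SVP, serves both levels; the two barriers have one kind of zero: the separated molecules.

At B3LYP-D3(BJ)/def2-SVP, the 4-bromophenyl member has a barrier of 16.9 kcal/mol and the trifluoromethyl member one of 13.8 kcal/mol; between the two lies a gap of 3.1 kcal/mol, the trifluoromethyl member being the lower.

At ωB97M-V/def2-TZVP the calculation gives 25.0 kcal/mol for the 4-bromophenyl member and 21.4 kcal/mol for the trifluoromethyl member: the trifluoromethyl member has the lower one, by 3.6 kcal/mol.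

The barriers move by +8.1 kcal/mol for the 4-bromophenyl member and by +7.6 kcal/mol for the trifluoromethyl member between B3LYP-D3(BJ)/def2-SVP and ωB97M-V/def2-TZVP; with its sign, as the trifluoromethyl member's barrier less the 4-bromophenyl member's, the gap reads -3.1 kcal/mol and then -3.6 kcal/mol: a move of 0.5 kcal/mol.

For the 299 pairs counted in this class, which 216 reactions make up, a gap moves by 0.5 kcal/mol in the median where a barrier moves by 7.6 kcal/mol (sizes alone), and by 0.9 kcal/mol or less in eight pairs of ten; where the gap is called at B3LYP-D3(BJ)/def2-SVP, in 196 pairs, the order holds at ωB97M-V/def2-TZVP in 168, turns in none and is too close to call in 28; this pair is one of those counted.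

For a further pair of this class, the estimate of the gap at ωB97M-V/def2-TZVP is the gap at B3LYP-D3(BJ)/def2-SVP, to within 0.9 kcal/mol in eight cases of ten; a single barrier is another matter: its median move, 7.6 kcal/mol, is at least twice the gap's, 0.5 kcal/mol; how true either level is lies outside these numbers.

Here the gap moves by 0.5 kcal/mol and so lies within the 0.9 kcal/mol that eight of ten keep; the order of the two holds, with the trifluoromethyl member the lower at B3LYP-D3(BJ)/def2-SVP as at ωB97M-V/def2-TZVP.

How often such an estimate holds was counted on some computed cases of the class; for further cases it may hold less often.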